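Which bonds have to be made and broken when these two molecules react, `Fc1ccc(/[CH:6]=[S+:8]/[O-:2])cc1.FC(F)(F)[C:4]#[CH:3]>>Fc1ccc([C@@H:6]2[S:8][O:2][CH:3]=[C:4]2C(F)(F)F)cc1`?

As drawn, from left to right, this step is a 1,3-dipolar cycloaddition of a sulfine (a thiocarbonyl oxide) to an alkyne.

Two bonds have to be made: C6-C4 and O2-C3. Nothing leaves either molecule and no bond is lost outright; the rest of the change lies in bonds that keep their atoms. C6-S8 drops to a single bond, and C4-C3 drops to a double bond. O2-S8 is drawn as a single bond on both sides of the arrow.

Now each partner. The sulfine `[O-:2]/[S+:8]=[CH:6]/c1ccc(F)cc1` holds a chain of three atoms: C6, S8 and O2. C6 carries one hydrogen and a benzene ring, and that ring holds a fluorine para to C6. S8 is double-bonded to C6 and carries the formal positive charge; O2, bonded only to S8, carries the formal negative charge. The other partner, `[CH:3]#[C:4]C(F)(F)F`, is a terminal alkyne, with C3 and C4 joined by a triple bond. C3 carries one hydrogen, and C4 carries the trifluoromethyl group. The two ends of the sulfine's chain are the atoms that bond to the alkyne: C6 to C4, the carbon with the trifluoromethyl group, and O2 to C3, the carbon with the hydrogen. At the saddle point the reacting atoms C6, S8, O2, C3 and C4 form a ring of five atoms.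

New in the product `Fc1ccc([C@@H:6]2[S:8][O:2][CH:3]=[C:4]2C(F)(F)F)cc1` is a five-membered ring in which S8 is bonded to O2. C6 now bears hydrogen, the fluorinated benzene ring, S8 and C4, with the configuration as drawn. The double bond between C3 and C4 stands in the ring, with hydrogen on C3 and the trifluoromethyl group on C4, and the formal charges on S8 and O2 are gone.

Counted from the separated molecules; in this class two molecules meet at the saddle point; all at B3LYP-D3(BJ)/def2-SVP in the gas phase, the geometries and harmonic frequencies too. The energy that vibrations keep at absolute zero, the zero-point energy, differs between starting point and saddle point: that difference is added. In electronic energy 4.2 kcal/mol, with zero-point energy 5.2 kcal/mol: this reaction's correction comes to +1.0 kcal/mol. 615 reactions counted for the class: a median correction of +1.0 kcal/mol, four in five between +0.7 kcal/mol and +1.3 kcal/mol. A margin of 0.3 kcal/mol around the electronic barrier plus 1.0 kcal/mol took in at least four in five of these reactions: keep it for a further reaction. Here: 5.2 kcal/mol by the sum, 5.2 kcal/mol by the calculation: 0.0 kcal/mol apart, inside the margin. A basis as small as def2-SVP describes oxidised sulfur poorly. On the same geometries the more reliable ωB97M-V/def2-TZVP gives this step an electronic barrier of 14.2 kcal/mol.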